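The bonds to make and break come straight off the drawing, `Clc1cccc([C:8]#[N+:5][CH-:9]/[CH:7]=[CH:3]\[CH3:6])c1>>Clc1cccc(/[CH:8]=[N:5]/[CH:9]=[CH:7]\[CH:3]=[CH2:6])c1`: H6-C6 breaks and H6-C8 forms. The step drawn here, read from left to right, is a [1,6] shift of hydrogen from a methyl group, cis to the dipole on the far carbon of the vinyl group, to the nitrile carbon of a C-vinyl nitrile ylide, giving a 2-azatriene. C6 is the methyl carbon at the far end of the chain, and C8 is the carbon that carries the chlorinated benzene ring. The hydrogen has to cross from one end of that chain to the other. In the same step, C6-C3 rises to a double bond, C7-C9 rises to a double bond, C3-C7 drops to a single bond, and N5-C8 drops from a triple to a double bond. The formal charges on N5 and C9 are gone in the drawn product.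

Before planning anything around this shift, I want plain answers. How high is the barrier? Does that number stay put when someone quotes it another way? And how much does it move with the method behind it?

One convention comes first: unless the sentence names something else, read every energy as electronic energy at ωB97M-V/def2-TZVP on geometries from B3LYP-D3(BJ)/def2-SVP in the gas phase and every barrier as measured from the reactant at its lowest located minimum. For this shift the calculation finds a barrier that comes to 14.7 kcal/mol above the reactant at its lowest located minimum, in electronic energy at ωB97M-V/def2-TZVP//B3LYP-D3(BJ)/def2-SVP in the gas phase.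

Now the kinds of energy, one at a time. Counting the zero-point vibrations gives a barrier that comes to 12.6 kcal/mol above the reactant at its lowest located minimum, in electronic energy with zero-point energy at ωB97M-V/def2-TZVP//B3LYP-D3(BJ)/def2-SVP in the gas phase. The enthalpy of activation is the climb in heat content from the reactant to the saddle point, with vibrational and thermal energy counted in and entropy left out. Enthalpy gives a barrier that comes to 11.6 kcal/mol above the reactant at its lowest located minimum, in enthalpy at ωB97M-V/def2-TZVP//B3LYP-D3(BJ)/def2-SVP in the gas phase. Turning to free energy brings a barrier that comes to 14.8 kcal/mol above the reactant at its lowest located minimum, in free energy (harmonic, 1 atm) at ωB97M-V/def2-TZVP//B3LYP-D3(BJ)/def2-SVP in the gas phase. The other standard state gives a barrier that comes to 14.8 kcal/mol above the reactant at its lowest located minimum, in free energy (harmonic, 1 M) at ωB97M-V/def2-TZVP//B3LYP-D3(BJ)/def2-SVP in the gas phase. With the low modes treated separately, the calculation arrives at a barrier that comes to 14.1 kcal/mol above the reactant at its lowest located minimum, in free energy (low modes after Grimme, 1 atm) at ωB97M-V/def2-TZVP//B3LYP-D3(BJ)/def2-SVP in the gas phase. Its counterpart on the other standard state is a barrier that comes to 14.1 kcal/mol above the reactant at its lowest located minimum, in free energy (low modes after Grimme, 1 M) at ωB97M-V/def2-TZVP//B3LYP-D3(BJ)/def2-SVP in the gas phase.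

Next, hold the structures still and change only the method. Keeping the structures of the saddle point and of the minima on both sides as B3LYP-D3(BJ)/def2-SVP gave them, the barrier in electronic energy above the reactant at its lowest located minimum in the gas phase is 11.8 kcal/mol at B3LYP-D3(BJ)/def2-SVP, 13.7 kcal/mol at ωB97X-D/6-311+G(d,p), 12.7 kcal/mol at ωB97X-D/def2-SVP, 14.2 kcal/mol at ωB97X-D/def2-TZVP and 14.7 kcal/mol at ωB97M-V/def2-TZVP. Method by method, with B3LYP-D3(BJ)/def2-SVP as the reference, ωB97X-D/def2-SVP//B3LYP-D3(BJ)/def2-SVP moves the barrier, counted from the reactant at its lowest located minimum, by no more than 0.9 kcal/mol, in electronic energy in the gas phase: the two values count as about the same. Likewise, with B3LYP-D3(BJ)/def2-SVP as the reference, ωB97X-D/6-311+G(d,p)//B3LYP-D3(BJ)/def2-SVP gives a barrier, counted from the reactant at its lowest located minimum, that is 1.9 kcal/mol higher, in electronic energy in the gas phase. In the same way, with B3LYP-D3(BJ)/def2-SVP as the reference, ωB97X-D/def2-TZVP//B3LYP-D3(BJ)/def2-SVP gives a barrier, counted from the reactant at its lowest located minimum, that is 2.4 kcal/mol higher, in electronic energy in the gas phase.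

Last comes the surrounding medium: at B3LYP-D3(BJ)/def2-SVP, in electronic energy, a conductor-like polarizable continuum model of toluene in place of the gas phase moves the barrier, counted from the reactant at its lowest located minimum, by 0.6 kcal/mol: the two values count as about the same, and at B3LYP-D3(BJ)/def2-SVP, in electronic energy, the SMD (solvation model based on density) continuum model of toluene in place of the gas phase raises the barrier, counted from the reactant at its lowest located minimum, by 1.1 kcal/mol. For the other solvent, at B3LYP-D3(BJ)/def2-SVP, in electronic energy, a conductor-like polarizable continuum model of acetonitrile in place of the gas phase raises the barrier, counted from the reactant at its lowest located minimum, by 1.1 kcal/mol, and at B3LYP-D3(BJ)/def2-SVP, in electronic energy, the SMD (solvation model based on density) continuum model of acetonitrile in place of the gas phase raises the barrier, counted from the reactant at its lowest located minimum, by 1.6 kcal/mol.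

Where does the shift lead? The step has a reaction energy of -18.5 kcal/mol between the minima at the two ends of the path, in electronic energy at B3LYP-D3(BJ)/def2-SVP in the gas phase. The same step shows a reaction energy of -23.2 kcal/mol between the minima at the two ends of the path, in electronic energy at ωB97M-V/def2-TZVP//B3LYP-D3(BJ)/def2-SVP in the gas phase.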